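`CO[C:1]1=[N:3][C@@H:6](c2ccc(C#N)cc2)[CH2:8]1`

C8-C6 breaks, and no new bond between two atoms forms anywhere in this step; everything else is a shift of double bonds over atoms that stay joined. C8-C1 rises to a double bond. N3-C6 rises to a double bond. C1-N3 drops to a single bond. That is the whole job, written out on the labelled reaction: `CO[C:1]1=[N:3][C@@H:6](c2ccc(C#N)cc2)[CH2:8]1>>CO[C:1](/[N:3]=[CH:6]\c1ccc(C#N)cc1)=[CH2:8]`.

The starting material, `CO[C:1]1=[N:3][C@@H:6](c2ccc(C#N)cc2)[CH2:8]1`, is a small ring of four members: three carbons and one nitrogen. Walk round it by label. C1 carries the methoxy group through its oxygen and has no hydrogen. N3 has no hydrogen and no substituent, only its two ring neighbours. C6 bears one hydrogen and the aryl group, a phenyl ring with a cyano group at the para position; C6 is the one stereocentre in the molecule, drawn as a single enantiomer. C8 is a bare methylene between C6 and C1, with two hydrogens. So every reacting atom lies in the ring, the methoxy group sits on C1, and the aryl ring sits on C6.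

The product, `[CH2:8]=[C:1](/[N:3]=[CH:6]\c1ccc(C#N)cc1)OC`, is an open chain, and the aryl ring is the only ring left in it. Its backbone runs C8, C1, N3, C6. C8 is now a terminal methylene and still has its two hydrogens. The methoxy group stays on C1, inside the chain, and N3 stands between C1 and C6 with no substituent. The aryl group, cyano group included, stays on C6 at the other end of the chain, and C6 keeps its one hydrogen. C6 has three neighbours in the product, so the stereocentre of the ring is gone. The N3-C6 double bond has a geometry of its own: as drawn, C1 and the aryl ring lie on the same side of it.

A card of this reaction's class is counted over 35 reactions that we have computed ourselves, each with a path that joins its two ends; each is, as drawn, a four-electron ring opening of a 1-azetine; all of them are computed here along the path that forms the new stereogenic double bond in the (Z) form, start from a 2-methoxy-1-azetine with a group at position 4, a 2-phenyl-1-azetine with a group at position 4, a 4-methyl-1-azetine with a group at position 2 or a 1-azetine with a group at position 3, and have 11 to 15 non-hydrogen atoms in all. The level is ωB97M-V/def2-TZVP//B3LYP-D3(BJ)/def2-SVP in the gas phase, the energies are electronic, and a barrier counts from the minimum at the reactant end of the path. Eight of ten barriers of the card lie between 37.4 kcal/mol and 43.8 kcal/mol; the median is 41.9 kcal/mol. The card's test on itself: each member is left out in turn and given the median of the others; the mean absolute error is 1.8 kcal/mol, and 69% of the estimates lie within two kcal/mol. This reaction's own estimate, made without it, is 41.8 kcal/mol. Computed for this reaction itself, the barrier is 42.5 kcal/mol. Among the card's barriers this one lies inside the span that holds eight of ten. The estimate came out 0.7 kcal/mol too low, a miss smaller than the card's mean error of 1.8 kcal/mol. At the saddle point, for C8-C6 the card's middle eight tenths run from 2.15 Å to 2.23 Å, the card's estimate is 2.16 Å, the calculated length 2.23 Å. Judged by how far the bond changes have come, the transition state is central.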